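`C/[N+:1]([CH2-:8])=[CH:7]/C#N.FC(F)(F)C(F)(F)[CH:3]=[CH2:6]`

Bonds to make: C7-C3 and C8-C6, in `C/[N+:1]([CH2-:8])=[CH:7]/C#N.FC(F)(F)C(F)(F)[CH:3]=[CH2:6]>>C[N:1]1[CH2:8][CH2:6][C@@H:3](C(F)(F)C(F)(F)F)[C@@H:7]1C#N`. As drawn, from left to right, this step is a 1,3-dipolar cycloaddition of an azomethine ylide to an alkene.

Two bonds form and none breaks outright, which leaves the drawing's changes in the double bonds and the formal charges. Left side, molecule one: `[CH2-:8]/[N+:1](C)=[CH:7]\C#N`. Its centre is N1, with a positive formal charge and a methyl group. On one side of N1 sits C8, a methylene end with a negative formal charge. On the other side sits C7, drawn doubly bonded to N1 and carrying one hydrogen and a cyano group. Left side, molecule two: the alkene `[CH2:6]=[CH:3]C(F)(F)C(F)(F)F`. Here C6 is the terminal methylene carbon, and C3 carries one hydrogen and a pentafluoroethyl group.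

Right side: `C[N:1]1[CH2:8][CH2:6][C@@H:3](C(F)(F)C(F)(F)F)[C@@H:7]1C#N`, a neutral, saturated five-membered ring with one nitrogen in it. Note the pairing carefully: the substituted alkene carbon C3 bonds to the cyano-bearing C7, and the unsubstituted C6 bonds to the methylene end C8. The cyano group and the pentafluoroethyl group therefore stand on neighbouring ring carbons, and the two methylene carbons are neighbours as well. C3-C6 drops to a single bond. The double bond at C7 is drawn single on the product side, and both formal charges are gone. C3 and C7 each still carry one hydrogen, and both are drawn with defined stereochemistry in the product.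

All energies are electronic energies in the gas phase; a reaction energy is the difference between the separate, relaxed molecules of the two sides; one set of geometries, optimised at B3LYP-D3(BJ)/def2-SVP, serves both levels. From B3LYP-D3(BJ)/def2-SVP to B3LYP-D3(BJ)/def2-TZVP this step's reaction energy goes from -60.3 kcal/mol to -50.8 kcal/mol; that is a shift of +9.5 kcal/mol. Among the 449 steps counted for this class, the median shift is +6.7 kcal/mol and eight of ten fall between +5.9 kcal/mol and +8.0 kcal/mol; among those counted, this step lies over that span. For a further step in this class, its reaction energy at B3LYP-D3(BJ)/def2-SVP plus 6.7 kcal/mol stands for the one at B3LYP-D3(BJ)/def2-TZVP, give or take 1.3 kcal/mol (how far that span reaches from its median); such a margin covers the move from one level to the other and says nothing of the error left at the second. Worked on this step, -60.3 kcal/mol plus 6.7 kcal/mol makes -53.6 kcal/mol; at B3LYP-D3(BJ)/def2-TZVP the calculation gives -50.8 kcal/mol, a gap of 2.8 kcal/mol, outside the margin. With the geometries unchanged, a better level, ωB97M-V/def2-TZVP, gives this step a reaction energy of -64.7 kcal/mol.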